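The forecaster thought at once of a four-centre exchange in which nothing in the reactants would help. The two reactants are `[H]/N=[N:6]\[CH3:4]` and `C[C:7](O)=[O:1]`, and the product is the single molecule `[H]/N=[N:6]\[C@@:7](C)(O)[O:1][CH3:4]`. Set side by side, the drawings say what has to change. N6-C7 forms and C4-O1 forms. C4-N6 breaks. C7-O1 drops to a single bond. The four reacting atoms make a ring of four at the transition state.

The forecaster reasoned that the diazene nitrogen is only a weak nucleophile and that the carbonyl carbon of an acid is only a moderate electrophile. It reasoned that the methyl carbon would have to be held by nitrogen and oxygen at once, with its three hydrogens pushed toward a plane. The forecaster argued that a saturated carbon handed across so small a ring has no vacant orbital to steady it, so the barrier should be costly. The forecaster judged that the adduct would stand somewhat above the reactants, so it expected a central transition state with the changing bonds about equally advanced. For the methyl carbon it expected a long partial bond to the oxygen. The new bond from nitrogen to the carbonyl carbon should, the forecaster thought, be the tighter one of the two.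

Now to what the calculation gives, geometry first. The four-membered ring at the saddle point shows N6-C7 at 1.58 Å and C4-O1 at 2.10 Å and C4-N6 at 2.12 Å at the transition state. To read how much bonding stands behind those distances a convention is needed: charges are IAO charges and bond orders are Wiberg bond orders in the IAO basis, at B3LYP-D3(BJ)/def2-SVP on the data set's geometries. The calculation gives an N6-C7 bond order of 0.75 at the transition state, with a C4-O1 bond order of 0.41 and a C4-N6 bond order of 0.42. The old carbonyl link keeps a C7-O1 bond order of 1.20. On how far each of the two new bonds has come: N6-C7 has made 78% of its change in bond order, and C4-O1 has made 42% of its change in bond order. For the bond that the methyl group gives up, C4-N6 has made 60% of its change in bond order. The changing bonds are thus less evenly advanced than the forecaster expected. Over the whole set, on average the three forming and breaking bonds stand at 60% of their change in bond order. On the two bonds at the methyl carbon: at the transition state, C4-N6 is further along than C4-O1. The charges the calculation gives are 0.48 e on C7 at the transition state and -0.53 e on O1, and for the migrating methyl carbon -0.25 e on C4.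

The next question is how high the saddle point stands. A word on the energies: what follows is electronic energy at B3LYP-D3/TZVP in the gas phase wherever nothing else is named, with each barrier counted from the separate reactants, each as the data set optimised it on its own. The energies are the RGD1 data set's own, at B3LYP-D3/TZVP; the set assigned the saddle point to this reaction with a trained classifier and reports no path followed from it at a DFT level; bond orders and charges are ours, at B3LYP-D3(BJ)/def2-SVP on the data set's geometries. For the forward step the calculation gives a 61.7 kcal/mol barrier in electronic energy at B3LYP-D3/TZVP in the gas phase (above the separate reactants, each as the data set optimised it on its own). For the balance between the two sides the calculation gives a reaction energy of 6.6 kcal/mol in electronic energy at B3LYP-D3/TZVP in the gas phase (between the molecules of the two sides, each as the data set optimised it on its own). For the way back from the adduct the calculation gives a 55.1 kcal/mol reverse barrier in electronic energy at B3LYP-D3/TZVP in the gas phase (above the product as the data set optimised it on its own).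

That leaves the four guesses, taken one by one. On the height: the blind forecast of 58.0 kcal/mol for the barrier in electronic energy at B3LYP-D3/TZVP in the gas phase (above the separate reactants, each as the data set optimised it on its own) came out 3.7 kcal/mol too low. On the bond from nitrogen to the carbonyl carbon: the blind forecast of 1.75 Å for N6-C7 at the transition state came out 0.17 Å too long. On the bond from the methyl carbon to oxygen: the forecast of 2.05 Å for C4-O1 came out 0.05 Å too short, which counts as a hit. On the look of the saddle point: the blind forecast that the transition state would be central does not hold: the saddle point is late.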